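Two bonds have to break and one has to form. In the reactant `C=C[CH2:9][NH:2][C:8](=O)O` the hydrogen H9 is bonded to C9, and N2 is bonded to the carboxyl carbon C8. In the products `[H]/[N:2]=[CH:9]/C=C` and `O=[CH:8]O`, C9-H9 is lost, N2-C8 is lost, and C8-H9 is a new bond. C9-N2, drawn single in the reactant, rises to a double bond in the imine.

What sits around these atoms? C9 bears a vinyl group and N2. N2 bears one hydrogen of its own, which it keeps. C8 bears a carbonyl oxygen and a hydroxyl group. The four atoms C9, N2, C8 and H9 must close into a ring of four at the saddle point, so H9 has to be within reach of two carbons that are joined only through N2.

What has to be known next is where H9 stands between its two carbons, and how long the bond from N2 to C8 is there. The calculation places C8-H9 at 1.27 Å and C9-H9 at 1.79 Å and N2-C8 at 1.54 Å at the transition state.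

Distances alone do not say what share of its change each bond has made. A word on the measures is needed: the charges are IAO charges and the bond orders are of Wiberg's kind, in the IAO basis, at B3LYP-D3(BJ)/def2-SVP on the data set's geometries. How much bonding does H9 hold on each side? The calculation gives a bond order of 0.20 for C9-H9 at the transition state and a bond order of 0.60 for C8-H9. And the bond between nitrogen and the carboxyl carbon? It shows a bond order of 0.80 for N2-C8. On how far each has come: C9-H9 has made 78% of its change in bond order, C8-H9 has made 68% of its change in bond order, and N2-C8 has made 28% of its change in bond order. On the hydrogen's new bond and the bond that releases formic acid: at the transition state, N2-C8 is less advanced than C8-H9. Has C9-N2 taken on any of its double-bond character? The calculation gives a bond order of 1.21 for C9-N2 at the transition state.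

Is H9 handed over as a proton, as a hydride, or as something between? The charges speak to that question, and the calculation finds H9 with a charge of 0.01 e, next to C9 with a charge of 0.12 e and C8 with a charge of 0.47 e.

Does the saddle point look like the reactant or like the products? By the bond orders, on average the three forming and breaking bonds stand at 58% of their change in bond order at the transition state, and the saddle point is central.

Only now the energies, and before them their convention: energies are given in electronic energy at B3LYP-D3/TZVP in the gas phase, unless something else is named, and a barrier is counted from the reactant as the data set optimised it on its own. Bond orders and charges are ours, at B3LYP-D3(BJ)/def2-SVP on the geometries of the RGD1 data set; the energies are that set's own, at B3LYP-D3/TZVP; the set assigned the saddle point to this reaction with a trained classifier, and it reports no path followed from it at a DFT level. How high is the climb to this four-membered ring? The calculation gives a 96.8 kcal/mol barrier in electronic energy at B3LYP-D3/TZVP in the gas phase (above the reactant as the data set optimised it on its own). How do the two sides compare? The calculation gives a reaction energy of 33.6 kcal/mol in electronic energy at B3LYP-D3/TZVP in the gas phase (between the molecules of the two sides, each as the data set optimised it on its own). And for the way back, imine plus formic acid, it gives a reverse barrier of 63.3 kcal/mol in electronic energy at B3LYP-D3/TZVP in the gas phase (above the separate products, each as the data set optimised it on its own).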